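`COC(=O)[C:11]1=[C:3](F)[C@@H:9]2[CH:8]=[CH:6][C@H:10]1[CH2:4][CH2:2]2`

The fluorine stands on C3 and the methyl ester group on C11, the two ends of a drawn double bond in the bicyclic reactant `COC(=O)[C:11]1=[C:3](F)[C@@H:9]2[CH:8]=[CH:6][C@H:10]1[CH2:4][CH2:2]2`; C3 is bonded to the bridgehead C9 and C11 to the bridgehead C10, and each bridgehead carries one hydrogen. The step, with its labels, is `COC(=O)[C:11]1=[C:3](F)[C@@H:9]2[CH:8]=[CH:6][C@H:10]1[CH2:4][CH2:2]2>>COC(=O)[c:11]1[c:3](F)[cH:9][cH:8][cH:6][cH:10]1.[CH2:4]=[CH2:2]`. As drawn, from left to right, this step is a retro-Diels-Alder loss of an alkene from a bicyclooctadiene to an arene.

On the left stands one molecule, whose bridgeheads are linked by three bridges: the substituted alkene bridge C3-C11, the unsubstituted alkene bridge C6-C8, and a saturated bridge of the two methylene carbons C2 and C4. On the right stand two molecules: the arene `COC(=O)[c:11]1[cH:10][cH:6][cH:8][cH:9][c:3]1F`, whose six-membered ring is made of C11, C3, C9, C8, C6 and C10, and ethene `[CH2:4]=[CH2:2]`, made of C4 and C2. Two bonds break, C9-C2 and C10-C4, each a single bond from a bridgehead to a methylene carbon. Every bond on the product side joins atoms that are already bonded in the reactant. C4-C2 rises to a double bond. C9-C3, C9-C8, C11-C10 and C10-C6, drawn single in the reactant, gain double-bond character as ring bonds of the arene, and C3-C11 and C6-C8, drawn double, become ring bonds of that arene as well. C9 and C10 are stereocentres as drawn in the reactant and are not in the arene.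

In this class one molecule becomes two; the geometries, the harmonic frequencies and the energies all come from one level, B3LYP-D3(BJ)/def2-SVP in the gas phase; both reaction energies are differences between the separate, relaxed molecules of the two sides, product side less reactant side. For this step the calculation gives a reaction energy of 0.7 kcal/mol in electronic energy and of -4.1 kcal/mol with zero-point energy: its correction is -4.8 kcal/mol. Every vibration keeps some energy even at absolute zero, its zero-point energy; two molecules made from one have fewer vibrations together than the one had. Whatever the class, over 8,144 computed steps in which one molecule becomes two, the largest with 24 non-hydrogen atoms, the median of the corrections is -3.8 kcal/mol and four in five fall between -5.0 kcal/mol and -2.4 kcal/mol; where no class is known, take 3.8 kcal/mol off the electronic reaction energy and keep a margin of 1.4 kcal/mol. For the 149 steps counted in this class alone the correction has a median of -4.4 kcal/mol and spans -4.9 kcal/mol to -3.6 kcal/mol in four cases of five; the step told here stands inside that range. With the class known, take 4.4 kcal/mol off a further step's electronic reaction energy to get the one with zero-point energy, with a margin of 0.8 kcal/mol, that range's farthest reach from its median; both margins are on the correction between the two kinds of energy, neither on the level's own error. On this step the coarser rule gives -3.1 kcal/mol against -4.1 kcal/mol computed: 1.0 kcal/mol apart, inside the coarser rule's margin of 1.4 kcal/mol. The class's rule on this step: 0.7 kcal/mol less 4.4 kcal/mol gives -3.7 kcal/mol, 0.4 kcal/mol from the computed -4.1 kcal/mol, inside the class's margin of 0.8 kcal/mol; the nearer estimate is the class's.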